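On the carbon side of the amide in `[CH2:8]1CC2(CN(C(=O)[NH:1]c3ccc(OC(F)(F)F)cc3)CCO2)C[CH2:5][N:4]1[C:7]([c:9]1[n:6]oc(C)[cH:2]1)=[O:3]`, compound P, the carbonyl carbon C7 carries a methylisoxazole ring through C9, with the ring nitrogen N6 bonded to C9. On the nitrogen side, N4 sits in a piperidine ring, bonded to the ring methylenes C5 and C8. Across that piperidine a spiro carbon joins a morpholine ring, and the morpholine nitrogen carries a urea whose far nitrogen holds H1 and an aryl ring bearing trifluoromethoxy.

In `C1(c2ccccc2[C@@H:15]([C:11](=[O:14])[N:10]2[CH2:12]CCC[CH2:13]2)C(N1O)=O)=O`, compound Q, the carbonyl carbon C11 carries C15, a saturated ring carbon with a single hydrogen, standing between a benzene ring and an imide carbonyl. The imide nitrogen bears a hydroxyl. N10 sits in an unsubstituted piperidine ring, bonded to the methylenes C12 and C13.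

In each the step is a turn around the bond from carbon to nitrogen of a tertiary amide. Both carbonyls face a piperidine nitrogen, and the difference sits on the carbon side, where compound P has an aromatic ring carbon and compound Q a saturated one. Both geometries and energies stem from a neural network potential, OrbMol v2.

Take compound P first, and watch which ring methylene stands beside the carbonyl oxygen. The side of O3 of compound P is held by C5 in the first minimum and by C8 in the second minimum. The drawing makes C5 and C8 of compound P equivalent: the two ends differ only in how the rest is folded. The torsion O3-C7-N4-C5 of compound P moves from about -10° through 68° at the transition state to about 150°, and the dihedral angle O3-C7-N4-C8 of compound P moves from about 175° through -62° at the saddle to about 5°. At the transition state C5 and C8 of compound P straddle the carbonyl plane and lean toward O3. C7-N4 of compound P goes from 1.35 Å in the first minimum to 1.42 Å at the saddle and to 1.35 Å in the second minimum, and in the first minimum the sum of the three bond angles at N4 of compound P is 360°, at the transition state about 340°, in the second minimum 353°. C7-O3 of compound P reads 1.21 Å at the saddle point, against 1.22 Å in the first minimum and 1.22 Å in the second minimum; C7-C9 of compound P is 1.50 Å in the first minimum, 1.49 Å in the transition state and 1.50 Å in the second minimum. The group joined through C9-C7 of compound P turns as well: the tilt about C9-C7, counted from flat, of compound P goes from about 30° in the first minimum to about 0° in the transition state and to about 60° in the second minimum. The urea arm travels too: the distance H1···N6 of compound P is 2.2 Å in the first minimum, 4.6 Å in the transition state and 3.0 Å in the second minimum, and the distance H1···O3 of compound P moves from 3.8 Å through 2.1 Å in the transition state to 2.3 Å.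

The zero is the starting form, in gas-phase electronic energy. The whole turn costs a climb of 21.4 kcal/mol to the saddle point for compound P. Each barrier comes from one starting conformer only. The end of compound P lies 3.7 kcal/mol above the start, which leaves a return barrier of compound P of 17.7 kcal/mol.

Compound Q comes next, with its carbonyl oxygen as the reference again. In the first minimum C13 of compound Q stands on the side of O14, and in the second minimum C12 does. The torsion angle O14-C11-N10-C13 of compound Q is about -5° in the first minimum, 64° at the transition state and about 175° in the second minimum. At the transition state the torsion O14-C11-N10-C12 of compound Q comes to -65°; it is about 180° in the first minimum and about 0° in the second minimum. At the saddle point both groups on N10 of compound Q lean toward O14, one on each face of the carbonyl plane. In the first minimum C11-N10 of compound Q is 1.35 Å, at the saddle point 1.43 Å, in the second minimum 1.35 Å, and the angle sum at N10 of compound Q is 360° in the first minimum, about 340° in the transition state and 360° in the second minimum. C11-O14 of compound Q reads 1.20 Å at the saddle, against 1.22 Å in the first minimum and 1.22 Å in the second minimum; C11-C15 of compound Q moves from 1.54 Å through 1.53 Å at the transition state to 1.54 Å. That passage takes a climb of 15.9 kcal/mol to the saddle point for compound Q, and end minus start of compound Q comes to 0.1 kcal/mol, and the two count as level.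

Compound Q passes over a barrier 5.5 kcal/mol lower than that of compound P. Compound P brings an aromatic ring and a long urea arm to its amide, while compound Q brings a saturated ring carbon and an imide. These are different molecules, so a gap in barrier need not come from the axis alone. Keep that in mind when you read these drawings side by side. One way over the top was found for each molecule, and more may exist. All these figures belong to the single path traced for each molecule. The potential approximates ωB97M-V with def2-TZVPD.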